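`[O:4]1[C@H:3]([CH2:6][N:5]([CH2:9][CH2:1]1)[C:8](=O)[c:7]1ccc(cc1)C)[CH2:2]Cc1ccccc1`

Start with the groups that sit on the ring: a carbonyl group on N5 that leads to a para-tolyl ring, and a phenylethyl chain on C3. `[O:4]1[C@H:3]([CH2:6][N:5]([CH2:9][CH2:1]1)[C:8](=O)[c:7]1ccc(cc1)C)[CH2:2]Cc1ccccc1` The moving part is the ring itself, C9-C1-O4-C3-C6-N5, with N5 bonded back to C9. What happens there? What happens here is a morpholine ring leaving its chair. Look at the drawing and you find O4 bonded to C1 and C3, and N5 bonded to C6, C9 and C8. C8 in turn links N5 to the tolyl ring at C7, and you will notice that C3 is the one ring atom that carries a carbon chain. The neural network potential OrbMol v2 gave geometries and energies. Before you see its results, follow a forecast made from the drawing and the motion alone.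

The forecaster saw that N5 and C8 formed an amide, with N5 nearly planar and its lone pair delocalised into the carbonyl, and judged that this flattened the ring around N5 and removed a torsional penalty, leaving the chair easier to leave than in cyclohexane. O4, with no hydrogens and with short bonds to C1 and C3 and soft torsions, seemed to lower the eclipsing costs on that side as well. With C2 axial on C3, the forecaster found only one real contact across the ring, with a hydrogen on C1, and reasoned that a twist-boat would release much of that penalty by moving C2 to a pseudo-equatorial position. The amide plane and the tolyl ring were taken to go along for the ride, with the ring at C7 twisted out of the amide plane. The chain could swing away freely, though the forecaster allowed that losing a folded contact might add a little energy. The saddle was pictured as half-chair-like, with a twist-boat at the end of the path.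

Now hold that reasoning against the calculation, and take the two ends of the path first. The two minima are a chair and a boat-like form. C2 on C3 is axial in the starting chair. Whether this chair is the lower of the two was not computed. Barriers count from the starting minimum, as gas-phase electronic energy. From the chair, the ring makes a climb of 8.7 kcal/mol to the saddle point. The path began from one starting conformer. For the barrier the guess stood at 8.8 kcal/mol, 0.1 kcal/mol too high. The potential aims to copy ωB97M-V in def2-TZVPD. What does the ring look like at the top of the climb? At the transition state the ring's puckering amplitude comes to 0.55 Å; it is 0.55 Å in the chair and 0.71 Å in the boat-like form. In the chair the sum of the three bond angles at N5 is about 355°, at the transition state 359°, in the boat-like form about 355°. At the saddle point the twist about C8-N5 (zero when flat) comes to about 0°. And where does the path end? Counted from the start, the final form is 3.5 kcal/mol higher. For end minus start the guess came to 4.5 kcal/mol, 1.0 kcal/mol too high. The boat-like form faces a return barrier of 5.2 kcal/mol. The other chair lies beyond this step and was left out.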